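`C[N@+:5](c1ccco1)([CH2:3][C:7]#[CH:6])[O-:2]>>C[N:5](c1ccco1)[O:2][CH:6]=[C:7]=[CH2:3]`

`C[N@+:5](c1ccc([N+](=O)[O-])cc1)([CH2:3][C:7]#[CH:6])[O-:2]>>C[N:5](c1ccc([N+](=O)[O-])cc1)[O:2][CH:6]=[C:7]=[CH2:3]`

As drawn, from left to right, either reaction is a [2,3] shift of propargylamine N-oxides to O-allenyl hydroxylamines.

The single change: the group on N5 is a 2-furyl ring in the 2-furyl member and a 4-nitrophenyl ring in the 4-nitrophenyl member. Everything else in the two drawings is identical. Each reactant is an amine oxide: N5 carries a formal plus charge, and O2, bonded to it, a formal minus charge. N5 also bears a methyl group, the ring group and a propargyl chain, which runs from the methylene carbon C3 through the alkyne carbon C7 to the terminal alkyne carbon C6. In both members, C6-O2 forms and C3-N5 breaks. C7-C3 rises to a double bond, and C6-C7 is a triple bond in the reactant and a double bond in the product. The changed group stands directly on N5, an atom at one end of the breaking bond, and is attached through a ring carbon. The furan ring has five ring atoms, one of them oxygen, and its attachment carbon is next to that oxygen. The benzene ring has six carbons, with a nitro group on the carbon opposite the attachment carbon. In each product, N5 and O2 carry no formal charges: N5 bears the methyl group, the ring group and O2, and O2 is bonded to the allene C6, C7, C3, which ends in a methylene group.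

Gaps of 1.0 kcal/mol or less are left uncalled; the kind of energy and the medium stay the same throughout: electronic energy, in the gas phase; one set of geometries, from B3LYP-D3(BJ)/def2-SVP, serves both levels; the zero of both barriers is the reactant at its lowest located minimum. The 2-furyl member comes to a barrier of 10.8 kcal/mol at B3LYP-D3(BJ)/def2-SVP, the 4-nitrophenyl member to one of 11.9 kcal/mol: the 2-furyl member has the lower barrier, by 1.1 kcal/mol. At B3LYP-D3(BJ)/def2-TZVP one finds a barrier of 12.3 kcal/mol for the 2-furyl member and of 13.1 kcal/mol for the 4-nitrophenyl member; the gap, 0.8 kcal/mol, is too close to call. Between B3LYP-D3(BJ)/def2-SVP and B3LYP-D3(BJ)/def2-TZVP the two barriers move by +1.5 kcal/mol (the 2-furyl member) and +1.2 kcal/mol (the 4-nitrophenyl member); the gap between the two, counted as the 4-nitrophenyl member's barrier less the 2-furyl member's, changes from +1.1 kcal/mol to +0.8 kcal/mol, by 0.3 kcal/mol. Taking the counted pairs of the class together, 46 pairs of 36 reactions, barriers move by 1.7 kcal/mol in the median, gaps by 0.1 kcal/mol, each taken without its sign; in eight of ten pairs the gap moves by 0.3 kcal/mol at most; of the 18 pairs whose gap is called at B3LYP-D3(BJ)/def2-SVP, the order at B3LYP-D3(BJ)/def2-TZVP is the same in 14, the reverse in none and too close to call in 4; this pair is one of those counted. As for a further pair of this class, the gap at B3LYP-D3(BJ)/def2-TZVP is usually found within 0.3 kcal/mol of the gap at B3LYP-D3(BJ)/def2-SVP; against a gap's 0.1 kcal/mol, a barrier's own median move is 1.7 kcal/mol: twice as much or more; how true either level is lies outside these numbers. Here the gap moves by 0.3 kcal/mol, which is within the allowance of 0.3 kcal/mol; and the order that is called at B3LYP-D3(BJ)/def2-SVP cannot be called at B3LYP-D3(BJ)/def2-TZVP.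

How often such an estimate holds was counted on some computed cases of the class; for further cases it may hold less often.

B3LYP-D3(BJ)/def2-TZVP puts the barriers too low: on the same geometries ωB97M-V/def2-TZVP gives 21.1 kcal/mol for the 2-furyl member and 21.5 kcal/mol for the 4-nitrophenyl member.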